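On seeing `CC(C)=C(C)OCN` drawn beside `C=C(C)C1(C)OC1N` and `[H][H]`, the forecaster thought at once of a barrier that should be very hard to climb. Read off the labelled scheme, `C[C:1](O[CH2:7]N)=[C:3](C)[CH3:5]>>C[C:1]1([C:3](C)=[CH2:5])O[CH:7]1N.[H][H]`, the job is plain enough. C7 carries the amino group and is tied to C1 through the ether oxygen. C5 is a methyl carbon on C3, at the other end of the double bond. C7-H7 breaks and C5-H5 breaks, the two hydrogens pair up as H7-H5 forms, and C7-C1 forms. C7, C1 and the oxygen then make up a three-membered ring in the product. The double bond drawn between C1 and C3 in the starting material is drawn between C3 and C5 in the product.

The forecaster reasoned that the two hydrogens start out a long way from each other and would have to be brought together. It reasoned that the angle at the oxygen would have to be squeezed down toward a small-ring value already on the way up. The forecaster thought the amino group should loosen C7-H7 somewhat and steady some positive character on C7, but it expected that help to take only a small bite out of the cost. The forecaster argued that trading two carbon-hydrogen bonds for dihydrogen and a small-ring carbon-carbon bond should cost energy overall, so it expected a transition state close to the products in appearance. It pictured C7-H7 stretched beyond a normal bond, and it expected C7-C1 to be fairly short though still unfinished.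

Now to the optimised saddle point, where the reacting atoms form a ring of six. The ring-closing contact comes first: the structure shows a C7-C1 distance of 2.04 Å at the transition state, against a C7-C1 distance of 1.48 Å at the product end of the path. On that contact, the blind forecast of 1.95 Å for C7-C1 at the transition state was 0.09 Å too short, which counts as a hit. The hydrogen leaving C7 is next. The bond starts with a C7-H7 distance of 1.12 Å at the reactant end of the path and the saddle point has a C7-H7 distance of 1.70 Å at the transition state. The forecast of 1.55 Å for C7-H7 was 0.15 Å too short, which counts as a hit. On the methyl side the geometry has a C5-H5 distance of 1.66 Å, and the two hydrogens stand at an H7-H5 distance of 0.95 Å.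

How far has each bond come? A word on bookkeeping: charges are IAO charges and bond orders are Wiberg bond orders in the IAO basis, at B3LYP-D3(BJ)/def2-SVP. For the two bonds to hydrogen, the bond order of C7-H7 at the transition state, 0.34, and that of C5-H5, 0.33, are about the same. For the two new bonds, the bond order of H7-H5 at the transition state, 0.57, is larger than that of C7-C1, 0.26. Along the way, along the path C7-H7 changes before C7-C1, and along the path the bonds change in one stage. Over the whole set, the four forming and breaking bonds have made 54% of their change in bond order on average at the transition state. As to where the saddle point sits, the blind forecast that the transition state would be late does not hold: this is a central transition state.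

That leaves the height of the climb. For the energies, barriers are counted from the minimum at the reactant end of the path; unless something else is named they are given in electronic energy, in the gas phase, at ωB97M-V/def2-TZVP//B3LYP-D3(BJ)/def2-SVP. The overall change is a reaction energy in electronic energy between the minima at the two ends of the path at ωB97M-V/def2-TZVP//B3LYP-D3(BJ)/def2-SVP in the gas phase that comes to 32.2 kcal/mol. The calculation finds a 98.4 kcal/mol barrier in electronic energy above the minimum at the reactant end of the path at ωB97M-V/def2-TZVP//B3LYP-D3(BJ)/def2-SVP in the gas phase. Against that figure, the blind forecast of 78.0 kcal/mol for the barrier in electronic energy above the minimum at the reactant end of the path at ωB97M-V/def2-TZVP//B3LYP-D3(BJ)/def2-SVP in the gas phase was 20.4 kcal/mol too low.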